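What can I read off the structures of this step, group by group, and how high is its barrier?

Begin with the groups on the drawing: `CS[C@H]1C[C@H:8]2[N:5]=[N:7][C@:4]1(C)[N:3]=[N:6]2>>CS[C@H]1C[CH:8]=[N:5][N:7]=[C:4]1C.[N:6]#[N:3]`. As drawn, from left to right, this step is a retro-Diels-Alder loss of dinitrogen from the bicyclic adduct of an azine and an alkene.

C4 and C8 are the two bridgeheads, and they differ in what they carry. C4 bears a methyl group and no hydrogen. Its fourth bond, beyond those to N3 and N7, goes to a ring carbon that carries the methylthio group and one hydrogen. C8 bears one hydrogen, and beyond its bonds to N5 and N6 it is joined to a methylene carbon. That methylene carbon is the other member of the carbon bridge, so the sulfur group stands next to C4 and the methylene group stands next to C8.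

Three bridges of two atoms each link C4 and C8: N3-N6, N5-N7 and the carbon bridge. Both nitrogen bridges are drawn as double bonds. Any two of the three bridges, with the bridgeheads, make a six-membered ring. The drawing gives a defined configuration at C4, at C8 and at the sulfur-bearing carbon.

The N3-N6 bridge is the part that leaves. C4-N3 breaks, and N6-C8 breaks in the same step. N3-N6 rises to a triple bond, and these two atoms depart as dinitrogen, `N#N`. The other nitrogen bridge stays in the molecule: C4-N7 rises to a double bond, C8-N5 rises to a double bond, and N5-N7 drops to a single bond.

The organic product, `CS[C@H]1C[CH:8]=[N:5][N:7]=[C:4]1C`, has one six-membered ring in place of the bicycle. C4 now bears its methyl group with a double bond to N7, and C8 bears its hydrogen with a double bond to N5. The sulfur-bearing carbon is the one stereocentre left in this ring.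

Counted from the reactant at its lowest located minimum; in this class one molecule passes through the saddle point; all at B3LYP-D3(BJ)/def2-SVP, geometries and harmonic frequencies too, as an ideal gas at 298.15 K and 1 atm. Added here are the changes in zero-point energy and thermal enthalpy and the entropy term, which is minus the temperature times the change in entropy. In electronic energy 8.5 kcal/mol, in free energy 6.3 kcal/mol: this reaction's correction comes to -2.2 kcal/mol. One molecule keeps its translation and nearly all its rotation: the entropy term alone comes to -0.6 kcal/mol. Four in five of 214 counted reactions of the class show a correction from -2.4 kcal/mol to -1.9 kcal/mol, median -2.2 kcal/mol; here it lies inside that range. Taking 2.2 kcal/mol off the electronic barrier of each of these reactions gave the one in free energy to within 0.3 kcal/mol in at least four cases in five: the margin to keep. For this reaction the median correction gives 6.3 kcal/mol, the computed barrier 6.3 kcal/mol: a gap of 0.0 kcal/mol, inside the margin.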